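At the reactant end of the path stands the open chain `O=[C:9]=[C:7](C1CCC1)/[CH:5]=[CH:4]\[CH:2]=[CH2:6]`. C9 is the central carbon of the ketene unit: it carries the oxygen and is double-bonded to C7. C7 bears a cyclobutyl group and is joined by a single bond to C5. C5-C4 is a double bond, C4-C2 is a single bond and C2-C6 is a double bond. C6 is the methylene end of the chain. The cyclobutyl group is the only ring in this molecule.

The reaction as drawn is `O=[C:9]=[C:7](C1CCC1)/[CH:5]=[CH:4]\[CH:2]=[CH2:6]>>O=[C:9]1[CH2:6][CH:2]=[CH:4][CH:5]=[C:7]1C1CCC1`. As drawn, from left to right, this step is a six-electron ring closure of a dienylketene to a cyclohexa-2,4-dienone.

The product `O=[C:9]1[CH2:6][CH:2]=[CH:4][CH:5]=[C:7]1C1CCC1` holds a new six-membered ring. Its atoms, going round, are C9, C6, C2, C4, C5 and C7. The oxygen stays on C9, the cyclobutyl group stays on C7, and C6 is now the methylene group of the ring. Reactant and product are isomers, and no hydrogen moves from one carbon to another. One bond forms: the new bond C9-C6 closes the ring. No bond breaks. C7-C5 rises to a double bond, and C4-C2 rises to a double bond. C9-C7 drops to a single bond, C5-C4 drops to a single bond, and C2-C6 drops to a single bond.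

Several things remain open in these drawings. Where on the path does the transition state lie, and how high does it stand? Does the path run in one stage or in several? At what point is the new bond half changed, and how much energy separates the last point followed here from the product end?

For the energies, unless something else is named, an energy here is an electronic energy at B3LYP-D3(BJ)/def2-SVP in the gas phase, and a barrier is counted from the minimum at the reactant end of the path. For the bonds, bond orders are Wiberg bond orders in the IAO basis.

Along the profile, the path runs in one stage. The transition state comes at 38% of the stretch of the path in which the bonds change, and judged by how far the bond changes have come, the transition state is early. In the calculation, the climb to that saddle point comes out as a barrier of 6.5 kcal/mol in electronic energy above the minimum at the reactant end of the path at B3LYP-D3(BJ)/def2-SVP in the gas phase, with a barrier of 9.7 kcal/mol in electronic energy above the minimum at the reactant end of the path at ωB97M-V/def2-TZVP//B3LYP-D3(BJ)/def2-SVP in the gas phase beside it.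

Beyond the transition state, the atoms to watch are C9 and C6, the two atoms that the ring closure joins. Here, at 51% of the stretch of the path in which the bonds change the electronic energy at B3LYP-D3(BJ)/def2-SVP in the gas phase is 4.8 kcal/mol above the minimum at the reactant end of the path, with C9-C6 at 2.11 Å (bond order 0.44). C9-C6 is half changed at 55% of the stretch of the path in which the bonds change.

The same pair of atoms deserves a second look toward the close of the stretch. There, at 97% of the stretch of the path in which the bonds change the electronic energy at B3LYP-D3(BJ)/def2-SVP in the gas phase is 22.9 kcal/mol below the minimum at the reactant end of the path, with C9-C6 at 1.64 Å (bond order 0.92). The point at 97% of that stretch is not the path's end: its energy stands 10.4 kcal/mol above the minimum at the product end of the path. The step has a reaction energy in electronic energy between the minima at the two ends of the path at B3LYP-D3(BJ)/def2-SVP in the gas phase that comes to -33.3 kcal/mol.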